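How high is the barrier for moving a hydride from cobalt onto a bound alkene, and what shape does the complex take along the way? The answer begins with the drawing of the step.

`[CoH:3]<-1(<-[CH:2](=[CH2:5]1)C[C@@H](Nc1ccccc1)c1cocc1)(<-[C-]#[O+])(<-[P:4](C)(C)C)<-[C-:6]#[O+]>>[Co:3](<-[C-]#[O+])(<-[C-:6]#[O+])([CH2:5][CH2:2]C[C@H](c1cocc1)Nc1ccccc1)<-[P:4](C)(C)C`

In kind, the step is an insertion of an alkene into a cobalt-hydrogen bond that gives the linear alkyl. Arrows mark ligand atoms that lend electrons to the metal, and arrows from neighbouring carbons stand for one side-on hold. The neural network potential OrbMol v2 produced both geometries and energies; OrbMol v2 aims to copy ωB97M-V/def2-TZVPD, and a small network trained at this level on like steps corrected geometries and energies alike. Now read the start. H3 sits directly on Co3, and C2-C5 is the alkene on the metal. C5 is its terminal carbon, and C2 carries a chain that ends at a carbon bearing a phenylamino group and a furan ring. In the starting complex Co3 bears trimethylphosphine and two carbon monoxide ligands. The label C6 marks a carbonyl carbon on the metal. The end drawing has C5 bonded to Co3, at the head of an open alkyl chain. The atom on the move is H3. C2-H3 forms, and Co3-H3 and Co3-C2 pass into an agostic contact.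

The drawing leaves several matters open. Does Co3 keep any hold on H3 at the end? At the end H3 and C2 are held by Co3 in an agostic contact, which the drawing does not show. Does the phosphine change its place on the metal? On Co3, P4 starts beside H3, and at the end it still stands beside H3. Which spin state does the complex take? The complex was treated as a singlet throughout. How many ligand arrangements enter the calculation? One arrangement of the ligands was computed. Does any other part of the molecule come into play? No other reactive group of the molecule was examined.

How does the alkene lie on the metal? At the start the alkene lies across the line from Co3 to H3, and at the saddle point it is still partly turned. Now follow the bonds along the path. Co3-H3 runs from 1.47 Å in the first minimum to 1.49 Å at the saddle point and to 1.74 Å in the second minimum. Co3-C2 is 2.08 Å in the first minimum, 2.12 Å at the saddle and 2.22 Å in the second minimum. C2-C5 moves from 1.40 Å in the first minimum to 1.41 Å at the saddle and to 1.50 Å in the second minimum. How far has H3 travelled towards its new carbon? At the saddle point C2-H3 is 1.62 Å, in the second minimum 1.17 Å. What happens on the terminal carbon? At the transition state Co3-C5 is 2.05 Å, in the second minimum 1.96 Å. What does the four-atom core look like at the saddle point? The angle C5-Co3-H3 is 85° at the transition state, and the angle Co3-H3-C2 is 86° in the transition state. The carbonyl carbon C6 also takes part in the motion. At the saddle point Co3-C6 comes to 1.76 Å; it is 1.80 Å in the first minimum and 1.77 Å in the second minimum.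

Last come the energies. The zero is the starting form, with gas-phase electronic energy. The path passes through a saddle point 11.1 kcal/mol above the start. One starting conformer stands behind the barrier. The end lies at 0.5 kcal/mol against the start, which counts as level. Zero-point energy is missing from the electronic energies, and a hydrogen moves in this step. The calculation did not choose which carbon ends on cobalt; the drawing set it.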